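`[H]/N=[CH:4]\[C:9](=N/[H])[CH:6](O)[CH:5]=O`

Which bonds are made and broken among C4, C5, C6 and C9 in this reaction? Read them off the drawing: `[H]/N=[CH:4]\[C:9](=N/[H])[CH:6](O)[CH:5]=O>>N=[C:9]=[CH:6]O.[H]/N=[CH:4]\[CH:5]=O`. A class here gathers steps in which the same bonds change; in this step a carbon-carbon bond forms, two carbon-carbon bonds break and a carbon-carbon single bond becomes a double bond; its fellow members are steps that start from one molecule, from two public data sets, recomputed here. The sorting looks at the changing bonds and at which of them share an atom, at nothing beyond in the molecule; the members hold up to 10 non-hydrogen atoms. What is the starting molecule? It is an open chain of four carbons, running C4, C9, C6, C5. C4 carries one hydrogen and a double bond to an imine nitrogen, which bears a hydrogen of its own. Its neighbour C9 carries a second imine nitrogen, also with its hydrogen. C6 bears a hydroxyl group and one hydrogen. C5, at the end of the chain, is an aldehyde carbon. What has to happen? C5-C4 forms, joining the aldehyde carbon to the imine carbon at the opposite end of the chain. C6-C5 breaks, C9-C4 breaks, and C6-C9 rises to a double bond. At the saddle point, C4, C5, C6 and C9 form a ring of four atoms. What do you get? Two molecules. In one, C9 now has double bonds to both its nitrogen and C6, with the hydroxyl group on C6. In the other, an imine carbon, C4, is bonded directly to an aldehyde carbon, C5. Both barriers count from the minimum at the reactant end of the path, at B3LYP-D3(BJ)/def2-SVP in the gas phase, with geometries and harmonic frequencies of that level; in this class one molecule passes through the saddle point. The energy that vibrations keep at absolute zero, the zero-point energy, differs between starting point and saddle point: that difference is added to the electronic barrier. This step's barrier: 78.7 kcal/mol in electronic energy, 75.8 kcal/mol with zero-point energy; the correction is -2.9 kcal/mol. Among 406 steps of this class the correction runs from -3.8 kcal/mol to -2.0 kcal/mol in four cases of five, with -2.8 kcal/mol as its median; the step told here lies inside that range. For a further step of the class: its electronic barrier less 2.8 kcal/mol, margin 1.0 kcal/mol: enough in at least four of five counted steps. Here: 75.9 kcal/mol with the median correction, 75.8 kcal/mol by the calculation: 0.1 kcal/mol apart, inside the margin.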